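`C=[C:2](C/[C:7](O)=[CH:1]/N)[OH:8]`

What is the barrier of this step in each of two kinds of calculation, how does the difference between them stand among the steps of its class, and what is to be allowed for on a next step of that class? As drawn, C2 carries the hydroxyl group of O8 and a terminal methylene, C7 carries a second hydroxyl group, and C1, double-bonded to C7, carries an amino group and one hydrogen: `C=[C:2](C/[C:7](O)=[CH:1]/N)[OH:8]>>C=[C:2]1C[C@@:7]1(O)[C@H:1](N)[OH:8]`. The steps of one class all share one pattern of changing bonds between the same elements; in this step a carbon-carbon bond forms, a carbon-oxygen bond forms, a carbon-oxygen bond breaks and a carbon-carbon double bond becomes a single bond; the members are steps that start from one molecule, taken from a public data set and computed anew. In the steps of one class the same bonds change and the same ones share an atom; the members have at most 10 non-hydrogen atoms. The reactant is an open chain of five carbon atoms with a carbon-carbon double bond at each end. C2 and C7 are linked only through the methylene carbon between them, and O8 is bound to C2 alone. In the step, C7-C2 forms and joins those two atoms directly. C2-O8 breaks and C1-O8 forms. C7-C1 drops to a single bond. At the saddle point, C2, C7, C1 and O8 make up a ring of four atoms. The product holds a new ring of three carbon atoms: C2, C7 and the methylene carbon. C2 keeps only carbon neighbours, C7 bears its hydroxyl group and C1 outside the ring, and C1 now bears the hydroxyl group of O8, the amino group and one hydrogen. Electronic energies in the gas phase, barriers from the minimum at the reactant end of the path; both levels on geometries from B3LYP-D3(BJ)/def2-SVP. From B3LYP-D3(BJ)/def2-SVP to ωB97M-V/def2-TZVP this step's barrier goes from 88.9 kcal/mol to 90.8 kcal/mol: by +1.9 kcal/mol. In its class, 125 steps computed alike, the same change comes to +0.1 kcal/mol in the median and to between -1.9 kcal/mol and +3.1 kcal/mol in eight of ten: this step lies inside that span. A small median move, +0.1 kcal/mol: the allowance is what to mind; what carries over to a next step computed alike is the barrier at B3LYP-D3(BJ)/def2-SVP plus the class's median, with an allowance of 3.0 kcal/mol, as an estimate of the barrier at ωB97M-V/def2-TZVP: of the steps counted, eight of ten or more bear that out. Taken as it is, this step's barrier at B3LYP-D3(BJ)/def2-SVP misses the one at ωB97M-V/def2-TZVP by 1.9 kcal/mol; with the median added it reads 89.0 kcal/mol and misses by 1.8 kcal/mol: within the allowance. The 125 steps counted include this step.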